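Student: How high does the barrier come out when the oxetane ring of this isocyanate is enlarged, and how did a forecast made from the structures alone compare?

Let us begin with what the forecaster could see, and what not. It had the two drawn structures, the list of changing bonds, the level and the medium. It had no number from the calculation. The reactant is `C[C:6]1([N:4]=[C:5]=O)CO[CH2:9]1`, a four-membered ring with one oxygen, whose carbon C6 bears a methyl group and the isocyanate nitrogen N4. The product is `C[C:6]1=[N:4][C:5](=O)[CH2:9]OC1`, a six-membered ring. Set side by side, the two drawings say what must change: C9-C6 breaks, C9-C5 forms, C6-N4 rises to a double bond, and C5-N4 drops to a single bond. The reacting atoms C9, C6, N4 and C5 make up a ring of four atoms at the saddle point.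

The forecaster pictured the methylene carbon as a bridge over the nitrogen, only partly bonded to either carbon partner. It reasoned that the saturated carbon being left could do little to stabilise a developing electron deficiency. It thought that the isocyanate carbon would have to bend and accept the alkyl group with no help from a nucleophile. The methyl group was expected to help only slightly, and the ring oxygen was mistakenly thought to be too remote to matter: it is in fact bonded directly to C9, the migrating carbon. The forecaster concluded that an uncatalysed alkyl shift of this sort should be costly. On the lengths, the forecaster argued that the breaking ring bond should stretch easily, while the new bond would remain long since its carbon must bend first. It expected the bridging carbon to be close to symmetric between its two partners. The forecaster judged that an energy release would pull the transition state toward the reactant, while the tight bridge would demand much reorganisation, so it expected a central one.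

Now the geometry. The calculation gives 2.11 Å for C9-C5 and 2.23 Å for C9-C6 at the transition state. For what follows, charges are IAO charges and bond orders are Wiberg bond orders in the IAO basis, at B3LYP-D3(BJ)/def2-SVP on the data set's geometries. The calculation finds C9-C5 with a bond order of 0.34 at the transition state and C9-C6 with a bond order of 0.36. On how far each has come: C9-C5 stands at 35% of its change in bond order, and C9-C6 stands at 63% of its change in bond order. For the pair, on average the two forming and breaking bonds stand at 49% of their change in bond order. The two bonds to nitrogen appear as C6-N4 with a bond order of 1.19 and C5-N4 with a bond order of 1.51.

Next the energies, and a word on conventions: unless something else is named, an energy here is an electronic energy at B3LYP-D3/TZVP in the gas phase, and a barrier is counted from the reactant as the data set optimised it on its own. The RGD1 data set gives the energies, at B3LYP-D3/TZVP; ours, on the set's geometries, are the bond orders and charges, at B3LYP-D3(BJ)/def2-SVP; the set assigned the saddle point to this reaction with a trained classifier, and it reports no path followed from it at a DFT level. The calculation gives a barrier in electronic energy at B3LYP-D3/TZVP in the gas phase (above the reactant as the data set optimised it on its own) that comes to 71.4 kcal/mol. Between the two sides it gives a reaction energy in electronic energy at B3LYP-D3/TZVP in the gas phase (between the molecules of the two sides, each as the data set optimised it on its own) that comes to -6.2 kcal/mol. For the way back it gives a reverse barrier in electronic energy at B3LYP-D3/TZVP in the gas phase (above the product as the data set optimised it on its own) that comes to 77.5 kcal/mol.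

That leaves the verdicts, item by item. On the forming bond: the blind forecast of 2.05 Å for C9-C5 at the transition state was 0.06 Å too short, which counts as a hit. On the breaking bond: the forecast of 1.95 Å for C9-C6 was 0.28 Å too short. On the look of the saddle point: the blind forecast that the transition state would be central holds: the transition state is central. On the height: the blind forecast of 48.0 kcal/mol for the barrier in electronic energy at B3LYP-D3/TZVP in the gas phase (above the reactant as the data set optimised it on its own) was 23.4 kcal/mol too low.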